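`C[C:2](C)=[S+:1][O-:3].c1coc([C:6]#[CH:7])n1`

Two methyl groups sit on C2, the carbon of the sulfine, and that carbon is double-bonded to S1, which carries a formal plus charge and holds O3 with a formal minus charge. On the alkyne, C7 is the end carbon and carries a hydrogen, while C6 carries a five-membered ring with one oxygen and one nitrogen in it. Drawn out, the step is `C[C:2](C)=[S+:1][O-:3].c1coc([C:6]#[CH:7])n1>>C[C:2]1(C)[S:1][O:3][CH:7]=[C:6]1c1ncco1`.

As drawn, from left to right, this step is a 1,3-dipolar cycloaddition of a sulfine (a thiocarbonyl oxide) to an alkyne.

Reading across the arrow, C2-C6 and O3-C7 are the new bonds. C2-S1 drops to a single bond, and C6-C7 drops to a double bond. The product has a new five-membered ring, with sulfur and oxygen side by side. The carbon with the two methyl groups stands next to sulfur, and the carbon with the hydrogen stands next to oxygen.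

The saddle point, with its reacting atoms in a ring of five atoms, and the minima on both sides were optimised at B3LYP-D3(BJ)/def2-SVP in the gas phase. Every other level here is a single point on those geometries. How high is this saddle point, and how far apart do the levels put it? For the energies, unless something else is named, an energy here is an electronic energy at B3LYP-D3(BJ)/def2-SVP in the gas phase, and a barrier is counted from the separated molecules.

Take the shifts in order of the names. The first single point keeps the basis set and swaps the functional: going from B3LYP-D3(BJ)/def2-SVP to PBE0-D3(BJ)/def2-SVP//B3LYP-D3(BJ)/def2-SVP, in electronic energy in the gas phase, moves the barrier, counted from the separated molecules, by 0.6 kcal/mol, which counts as about the same. The second again keeps the basis set and brings in a third functional: going from B3LYP-D3(BJ)/def2-SVP to ωB97X-D/def2-SVP//B3LYP-D3(BJ)/def2-SVP, in electronic energy in the gas phase, raises the barrier, counted from the separated molecules, by 4.5 kcal/mol. That third functional stays for the remaining two single points, each on a basis set of its own. With the first of these, going from B3LYP-D3(BJ)/def2-SVP to ωB97X-D/6-311+G(d,p)//B3LYP-D3(BJ)/def2-SVP, in electronic energy in the gas phase, raises the barrier, counted from the separated molecules, by 7.9 kcal/mol. With the other, going from B3LYP-D3(BJ)/def2-SVP to ωB97X-D/def2-TZVP//B3LYP-D3(BJ)/def2-SVP, in electronic energy in the gas phase, raises the barrier, counted from the separated molecules, by 13.9 kcal/mol.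

Now the barriers themselves, the figures a chemist planning this ring closure has to quote, each with its level beside it. The calculation starts from a barrier of 8.8 kcal/mol in electronic energy above the separated molecules at B3LYP-D3(BJ)/def2-SVP in the gas phase. Next stands a barrier of 8.1 kcal/mol in electronic energy above the separated molecules at PBE0-D3(BJ)/def2-SVP//B3LYP-D3(BJ)/def2-SVP in the gas phase. The single points go on with a barrier of 13.3 kcal/mol in electronic energy above the separated molecules at ωB97X-D/def2-SVP//B3LYP-D3(BJ)/def2-SVP in the gas phase. After that comes a barrier of 16.7 kcal/mol in electronic energy above the separated molecules at ωB97X-D/6-311+G(d,p)//B3LYP-D3(BJ)/def2-SVP in the gas phase. The series closes with a barrier of 22.6 kcal/mol in electronic energy above the separated molecules at ωB97X-D/def2-TZVP//B3LYP-D3(BJ)/def2-SVP in the gas phase.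

What about the other end of the step, the ring product set against the sulfine and the alkyne? The calculation opens here with a reaction energy of -66.5 kcal/mol in electronic energy between the separate, relaxed molecules of the two sides at B3LYP-D3(BJ)/def2-SVP in the gas phase. Next stands a reaction energy of -73.6 kcal/mol in electronic energy between the separate, relaxed molecules of the two sides at PBE0-D3(BJ)/def2-SVP//B3LYP-D3(BJ)/def2-SVP in the gas phase. The single points go on with a reaction energy of -71.2 kcal/mol in electronic energy between the separate, relaxed molecules of the two sides at ωB97X-D/def2-SVP//B3LYP-D3(BJ)/def2-SVP in the gas phase. After that comes a reaction energy of -62.3 kcal/mol in electronic energy between the separate, relaxed molecules of the two sides at ωB97X-D/6-311+G(d,p)//B3LYP-D3(BJ)/def2-SVP in the gas phase. The series closes with a reaction energy of -52.1 kcal/mol in electronic energy between the separate, relaxed molecules of the two sides at ωB97X-D/def2-TZVP//B3LYP-D3(BJ)/def2-SVP in the gas phase.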